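`CO[C:5]1=[CH:7][CH:4]=[CH:6][C@@H:1]1[SiH3:3]>>CO[C:5]1([SiH3:3])[CH:7]=[CH:4][CH:6]=[CH:1]1`

`C1CC1[C:5]1=[CH:7][CH:4]=[CH:6][C@@H:1]1[SiH3:3]>>C1CC1[C:5]1([SiH3:3])[CH:1]=[CH:6][CH:4]=[CH:7]1`

The two reactions shown share their class: either one, taken from left to right as drawn, is a [1,5]-sigmatropic shift of a silyl group around a cyclopentadiene ring.

The methoxy member and the cyclopropyl member share a ring of five carbon atoms, in the sequence C1, C6, C4, C7, C5, with C5 bonded back to C1, and a silyl group around silicon atom Si3. On the left-hand side of each reaction, C1 carries the silyl group and a hydrogen atom, and the ring has its double bonds at C5-C7 and C4-C6. On the right-hand side, C5 carries the silyl group. The bond Si3-C5 forms and Si3-C1 breaks; C1-C6 and C7-C4 rise to double bonds, and C5-C7 and C4-C6 drop to single bonds. The one group changed is the substituent on C5: the methoxy group, bonded through its oxygen atom, in the methoxy member, and the cyclopropyl group, bonded through a ring carbon, in the cyclopropyl member. On each side of each reaction this group stands on C5, an atom of the forming bond, next to C1, an atom of the breaking bond.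

Reaction energies are ranked with their signs, the more negative being the lower, and not ranked at 1.0 kcal/mol or less apart; right-hand side less left-hand side, taken between the reactant and the product, each at its lowest located minimum: that is either member's reaction energy; the four reaction energies are electronic energies, computed at B3LYP-D3(BJ)/def2-SVP; reactants and products keep their gas-phase structures, and the solvent model is applied to these in a single-point calculation. For the reaction energy in the gas phase the calculation returns 14.8 kcal/mol for the methoxy member and 4.4 kcal/mol for the cyclopropyl member; the cyclopropyl member's reaction energy is the lower of the two, by 10.4 kcal/mol. The methoxy member's reaction energy in a conductor-like polarizable continuum model of acetonitrile amounts to 14.8 kcal/mol, the cyclopropyl member's to 4.7 kcal/mol; the difference comes to 10.1 kcal/mol, and the lower value belongs to the cyclopropyl member. The cyclopropyl member's reaction energy less the methoxy member's equals the energy of an exchange on paper, in which the cyclopropyl member's reaction runs forwards and the methoxy member's backwards. As the medium changes, the methoxy member's reaction energy shifts by 0.0 kcal/mol, the cyclopropyl member's by +0.3 kcal/mol; that takes the difference from -10.4 kcal/mol to -10.1 kcal/mol: a change of 0.3 kcal/mol. For this class the count runs over 127 pairs, which draw on 106 reactions: a pair's difference changes by a median of 0.4 kcal/mol, against 0.2 kcal/mol for a reaction energy alone, both as sizes; in eight pairs out of ten the change is 0.6 kcal/mol or less; for the 108 pairs that can be ranked in the gas phase, the ranking in the conductor-like model of acetonitrile is the same in 104, reversed in none and too close to call in 4; this pair was itself counted. For one more pair from the class, the difference in the gas phase is kept as the estimate in the conductor-like model of acetonitrile, with 0.6 kcal/mol either way covering eight cases out of ten; the lower member stays the lower in 104 of 108 pairs that can be ranked; for a single reaction energy the median shift, 0.2 kcal/mol, is not above the 0.4 kcal/mol by which a difference changes; the counts compare one setting with the other and give no verdict on the continuum model. Carried over unchanged, this pair's difference would be off by 0.3 kcal/mol, within the 0.6 kcal/mol allowed; the cyclopropyl member stays the lower member, in the gas phase and in the conductor-like model of acetonitrile.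

How often such an estimate holds was counted on some computed cases of the class; for further cases it may hold less often.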